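`COC(OC)[C@H:4]([CH:6]=[CH2:2])[N+:5](C)(C)[O-:7]>>COC(OC)/[CH:4]=[CH:6]\[CH2:2][O:7][N:5](C)C`

`C[N+:5](C)([C@@H:4](C1CC1)[CH:6]=[CH2:2])[O-:7]>>C[N:5](C)[O:7][CH2:2]/[CH:6]=[CH:4]\C1CC1`

Taken from left to right as drawn, each of the two reactions is a [2,3]-Meisenheimer rearrangement of an allylic amine oxide.

The dimethoxymethyl member and the cyclopropyl member share one reacting frame. On the left-hand side of each stands an amine oxide: N5 bears a formal positive charge and is bonded to two methyl groups, to O7, which bears a formal negative charge, and to C4. C4 carries a vinyl group, in which C6 is double-bonded to the terminal C2. On the right-hand side of each stands an uncharged open chain that runs N5, O7, C2, C6, C4. The right-hand side has the C2-O7 bond, which is absent on the left-hand side, and the C4-N5 bond is gone. C6-C4 rises to a double bond, and C2-C6 drops to a single bond.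

The one group changed from member to member is the substituent on C4. The dimethoxymethyl group is one carbon bearing two methoxy groups; the cyclopropyl group is a three-membered ring of carbon atoms. On the left-hand side this group sits on C4, an end of the bond to N5 that breaks. On the right-hand side it sits on C4 as well, an end of the C6-C4 double bond, with C4 and C6 between it and C2, which carries the new bond to O7.

One definition serves both members: right-hand side less left-hand side, taken between the reactant and the product, each at its lowest located minimum; neither the kind of energy nor the medium changes: each number is an electronic reaction energy in the gas phase; the same structures, those optimised at B3LYP-D3(BJ)/def2-SVP, are used at both levels; a difference of 1.0 kcal/mol or less is too close to call; above that, the lower reaction energy is the more negative or less positive one.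

The dimethoxymethyl member's reaction energy at B3LYP/def2-SVP amounts to -18.8 kcal/mol, the cyclopropyl member's to -20.3 kcal/mol: the cyclopropyl member is lower in reaction energy by 1.5 kcal/mol.

Taken at B3LYP-D3(BJ)/def2-SVP, the reaction energy is -16.1 kcal/mol in the dimethoxymethyl member's case and -16.7 kcal/mol in the cyclopropyl member's; neither is named as the lower, since 0.6 kcal/mol is too close to call.

The cyclopropyl member's reaction energy less the dimethoxymethyl member's equals the energy of an exchange on paper, in which the cyclopropyl member's reaction runs forwards and the dimethoxymethyl member's backwards.

As the level changes, the dimethoxymethyl member's reaction energy shifts by +2.7 kcal/mol, the cyclopropyl member's by +3.6 kcal/mol; with its sign, the difference is -1.5 kcal/mol before and -0.6 kcal/mol after the change, 0.9 kcal/mol apart.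

From 81 reactions of this class 128 pairs were formed and counted: 0.6 kcal/mol is the median size of a difference's change, 2.2 kcal/mol that of a reaction energy's shift; in eight pairs out of ten the change is 1.2 kcal/mol or less; a lower member can be named at B3LYP/def2-SVP in 86 pairs: at B3LYP-D3(BJ)/def2-SVP the same member is lower in 72, the other in none, and the call is too close in 14; this pair was itself counted for the class.

If a pair is a new one of this class, no correction is applied: the difference at B3LYP/def2-SVP is taken over at B3LYP-D3(BJ)/def2-SVP, and eight times out of ten that misses by 1.2 kcal/mol or less; of the 86 ranked pairs the ranking survives in 72; single reaction energies are shifted at least twice as much, 2.2 kcal/mol against 0.6 kcal/mol in the median; the counts compare one setting with the other and give no verdict on either level.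

Carried over unchanged, this pair's difference would be off by 0.9 kcal/mol, within the 1.2 kcal/mol allowed; the cyclopropyl member lies lower at B3LYP/def2-SVP, while at B3LYP-D3(BJ)/def2-SVP no lower member can be named.

How often such an estimate holds was counted on some computed cases of the class; for further cases it may hold less often.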